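At the reactant end of the path, before any bond has started to change, the molecule is still a closed ring bearing two substituents on its carbon atom. The step as drawn is `CC(=O)OC[C@:3]1([O:6]C)[N:5]=[N:2]1>>CC(=O)OC[C:3][O:6]C.[N:5]#[N:2]`. The step drawn here, read from left to right, is a loss of dinitrogen from a diazirine to a carbene.

The reactant, `C[O:6][C:3]1(COC(C)=O)[N:5]=[N:2]1`, holds a three-membered ring of one carbon atom and two nitrogen atoms, and the two nitrogen atoms are joined by a double bond. In the labelled drawing the ring carbon is C3 and the nitrogen atoms are N5 and N2. C3 is bonded to each of them and carries two other groups, which gives it four neighbours and no hydrogen. N5 and N2 carry no substituent at all. One group on C3 is a methoxy group, attached through O6, whose other neighbour is a methyl carbon. The other is an acetoxymethyl group: a methylene carbon bonded to C3, then an oxygen atom, then the carbonyl carbon of an acetate ester with its methyl group. The carbon that carries the two nitrogen atoms therefore bears one oxygen atom directly, and a second oxygen atom stands one carbon away from it. The ester group carries no labelled atom.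

Two bonds break in this step. C3-N5 breaks, and C3-N2 breaks in the same step, which opens the ring and releases the two nitrogen atoms as one molecule. N5-N2, drawn as a double bond in the reactant, is drawn as a triple bond in `N#N`. No bond forms between atoms that stood apart in the reactant. O6-C3 is drawn as a single bond on both sides of the reaction. The other product, `C[O:6][C:3]COC(C)=O`, is the carbene: C3 has two neighbours there, O6 of the methoxy group and the methylene carbon of the acetoxymethyl group. Every atom of the reactant appears in one of the two products, and the methoxy and acetoxymethyl groups stay on C3 from one side of the drawing to the other.

Counted from the minimum at the reactant end of the path, the energies are electronic, at B3LYP-D3(BJ)/def2-SVP in the gas phase; how far a bond has come is measured by the share made of its change in Wiberg bond order from end to end of the path. 24.9 kcal/mol up to the saddle point, +0.7 kcal/mol from end to end of the path. At the saddle point C3-N5 measures 1.73 Å (bond order 0.65) and C3-N2 measures 2.01 Å (bond order 0.49). On the mean the two breaking bonds have come 39% of their way at the saddle point; the 54 steps of its class computed alike show a median of 37%, eight of ten between 31% and 42%: this step lies inside that span. Up to a reaction energy of +2.2 kcal/mol, their median, these steps make up the half with the lower reaction energies, with saddle points at a median of 35%; the other half at 41%: in this class the bonds have come less far at the saddle points of the steps with the lower reaction energies; this step is of the half with the lower reaction energies. Three classes computed alike, in the order of their median reaction energies, each with that median and with the median of how far the bonds have come at its saddle points: 249 steps of the kind a 1,3-dipolar cycloaddition of a diazo compound to an alkyne: -44.3 kcal/mol, 26%; 35 steps of the kind a 1,3-dipolar cycloaddition of a nitrile oxide to an imine: -33.2 kcal/mol, 24%; this step's own class, 54 steps: +2.2 kcal/mol, 37%. Eight of ten or more of the steps of this step's class keep within 6 points of its median; allow for as much on a next step of the class; less far the lower that next step's reaction energy. B3LYP-D3(BJ)/def2-SVP puts this step's reaction energy too high: on the same geometries ωB97M-V/def2-TZVP gives -3.2 kcal/mol. In electronic energy the path therefore ends below its start, not above. At ωB97M-V/def2-TZVP the median reaction energy for this step's class would be about -3 kcal/mol in place of +2.2 kcal/mol, so over half of the steps counted for it are downhill, not uphill.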